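The forecaster had before it the drawn structures, the list of bonds that change, and the method to be applied; it had no geometry, no energy and no population analysis. The reactant is `C=C(/C(N)=C\C)N(C)N`, labelled `C=[C:1](/[C:5](N)=[CH:4]\C)[N:8](C)N`, and the product is `C=[C:1]1[C-:5](N)[C@H:4](C)[N@+:8]1(C)N`. As drawn, N8 is already attached to C1 and carries a methyl group and an amino group. C1 is joined to C5, which bears an amino group, and C5 is joined to C4, which bears a methyl group. N8-C4 forms, so a ring of four atoms closes through N8, C1, C5 and C4. In the drawn product N8 has four substituents and a formal positive charge, and C5 has a formal negative charge. No bond breaks.

From these structures the forecaster reasoned that the lone pair of N8 would have to reach C4 along an unfavourable angle of approach, imposed by the small ring. It thought that separating charge with no surrounding medium should be costly. The forecaster argued that the negative charge on C5 could spread through C1 toward the exocyclic methylene group, and it thought that the amino group on C5 would do nothing much to help. The forecaster judged N8 to be a weakened nucleophile, since it assumed conjugation with the neighbouring double bond and an inductive pull from the attached amino group. On the barrier it concluded that the climb should be very costly. The forecaster inferred that a product lying near the top of the barrier should lend its look to the transition state, so that the ring would be mostly closed there. The forming bond was expected to stand somewhat beyond an ordinary carbon-nitrogen single bond.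

Turning to the computed path, the path has a single stage, and the saddle point carries a single imaginary frequency of 540i cm-1; its reacting atoms form a ring of four atoms. The geometry comes next. The optimised saddle point has N8-C4 at 1.84 Å at the transition state, against N8-C4 at 1.56 Å at the product end of the path. The blind forecast of 1.95 Å for N8-C4 at the transition state is 0.11 Å longer than the calculated value and counts as a hit.

For the electronic description, the charges are IAO charges and the bond orders are of Wiberg's kind, in the IAO basis, at B3LYP-D3(BJ)/def2-SVP. The analysis assigns N8-C4 with a bond order of 0.58 at the transition state, alongside C5-C4 with a bond order of 1.17 and C1-C5 with a bond order of 1.30. The two atoms that become joined can be followed by their charges: the reactant end has -0.22 e on C4 at the reactant end of the path and -0.08 e on N8, and the saddle point has 0.03 e on C4 at the transition state and 0.05 e on N8.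

The energies need a convention: the level is ωB97M-V/def2-TZVP//B3LYP-D3(BJ)/def2-SVP in the gas phase and the energies are given in electronic energy, unless something else is named; a barrier is counted from the minimum at the reactant end of the path. The product end defines a reaction energy in electronic energy between the minima at the two ends of the path at ωB97M-V/def2-TZVP//B3LYP-D3(BJ)/def2-SVP in the gas phase that comes to 54.0 kcal/mol. For the climb itself the calculation gives a 65.2 kcal/mol barrier in electronic energy above the minimum at the reactant end of the path at ωB97M-V/def2-TZVP//B3LYP-D3(BJ)/def2-SVP in the gas phase. The blind forecast of 45.0 kcal/mol for the barrier in electronic energy above the minimum at the reactant end of the path at ωB97M-V/def2-TZVP//B3LYP-D3(BJ)/def2-SVP in the gas phase lies 20.2 kcal/mol under the calculated value.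

What remains is the place of the saddle point along the path. In terms of bond order, N8-C4 has covered 67% of the way to its product bond order at the transition state. On that question, the blind forecast that the transition state would be late holds: the transition state is late.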